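`COc1ccccc1[C:6]([CH2:8][CH2:7][CH:5]=[CH2:3])=[CH2:2]`

What can be read off the drawing in this case is the placement of one group. Among the six carbons that take part, only C6 bears a substituent, an aryl ring, and the methoxy group of that ring sits on the ring carbon next to the one bonded to C6. C6 is doubly bonded to the methylene end C2 and singly bonded to C8. C8 is joined to C7, C7 is joined to C5, and C5 is doubly bonded to the methylene end C3. The step as drawn is `COc1ccccc1[C:6]([CH2:8][CH2:7][CH:5]=[CH2:3])=[CH2:2]>>COc1ccccc1[C:6](=[CH2:8])[CH2:2][CH2:3][CH:5]=[CH2:7]`. The new bond C3-C2 forms between the two methylene ends, and C7-C8 breaks. C5-C7 rises to a double bond and C8-C6 rises to a double bond, while C3-C5 drops to a single bond and C6-C2 drops to a single bond.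

The step drawn here, read from left to right, is a Cope rearrangement. The molecules on the two sides of this step are the same, though atoms have changed places: the step is degenerate.

From these structures the forecaster reasoned that the central carbons of the hexadiene unit would carry radical character at the transition state. It expected the aryl ring on C6 to stabilise that character and to bring the barrier somewhat below that of the parent hexadiene. The forecaster judged that the methoxy group would bring no change in mechanism. It reasoned that symmetry should place the transition state at the midpoint of the path, which would make it central. The forecaster expected C7-C8 to lengthen as C3-C2 shortened, with neither change leading the other. A single-stage path was expected, through one saddle point and with no intermediate.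

Unless the sentence names something else, read every energy as electronic energy at B3LYP-D3(BJ)/def2-SVP in the gas phase and every barrier as measured from the minimum at the reactant end of the path. Throughout, the bond orders are of Wiberg's kind, in the IAO basis.

The atoms to look at are C3 and C2, with C7 and C8 beside them: at 3% of the stretch of the path in which the bonds change, the electronic energy at B3LYP-D3(BJ)/def2-SVP in the gas phase is 11.7 kcal/mol above the minimum at the reactant end of the path, with C3-C2 at 2.58 Å (bond order 0.06), C7-C8 at 1.58 Å (0.94).

Where on the path does the transition state lie? The transition state comes at 50% of the stretch of the path in which the bonds change. At the saddle point the six reacting atoms form a ring in the chair arrangement.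

How high is that saddle point? The calculation gives a 38.7 kcal/mol barrier at ωB97M-V/def2-TZVP//B3LYP-D3(BJ)/def2-SVP in the gas phase, in electronic energy, above the minimum at the reactant end of the path. The path itself carries a 32.4 kcal/mol barrier at B3LYP-D3(BJ)/def2-SVP in the gas phase, in electronic energy, above the minimum at the reactant end of the path. The blind forecast of 30.0 kcal/mol for the barrier in electronic energy above the minimum at the reactant end of the path at B3LYP-D3(BJ)/def2-SVP in the gas phase turned out 2.4 kcal/mol too low.

On the position of the saddle point, the blind forecast that the transition state would be central holds: the two forming and breaking bonds have made 50% of their change in bond order at the transition state, on average: by that measure (under 40% early, over 60% late) it is central; where it lies on the way, in per cent of the stretch, is another measure.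

Do C3-C2 and C7-C8 change together or one after the other? The blind forecast that the two bonds would change together along the path does not hold: along the path C3-C2 changes before C7-C8. In the computed path, C3-C2 reaches half of its change at 42% of the stretch of the path in which the bonds change, and C7-C8 reaches half of its change at 59% of that stretch.

The blind forecast that the path would run in one stage holds: the path has a single stage.

Beyond the saddle point, the atoms to look at are C7 and C8, with C3 and C2 beside them: at 74% of the stretch of the path in which the bonds change, the electronic energy at B3LYP-D3(BJ)/def2-SVP in the gas phase is 23.8 kcal/mol above the minimum at the reactant end of the path, with C3-C2 at 1.64 Å (bond order 0.89), C7-C8 at 2.18 Å (0.23).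

At 74% of that stretch the path is not yet at its end: the energy there lies 22.4 kcal/mol above the minimum at the product end of the path. The step has a 1.4 kcal/mol reaction energy at B3LYP-D3(BJ)/def2-SVP in the gas phase, in electronic energy, between the minima at the two ends of the path.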